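What would somebody think who had only the drawing of `C/[CH:2]=[CH:4]/[CH2:7][O:3]/[CH:5]=[CH:8]/C(=O)C(F)(F)F` and its product `C[C@@H:2]([CH:4]=[CH2:7])[C@H:8](C(=O)C(F)(F)F)[CH:5]=[O:3]` to go on? The forecaster thought of a sigmatropic shift of an allyl vinyl ether through a cyclic array of six atoms. As drawn, C8-C2 forms and O3-C7 breaks, C2-C4 and C5-C8 drop to single bonds, C4-C7 rises to a double bond, and the oxygen finishes as the aldehyde oxygen on C5. The path in question is the boat form, with the trifluoroacetyl carbonyl group s-cis to the C5-C8 double bond.

What has to be known to guess a barrier from that? The forecaster reasoned that the trifluoroacetyl group on C8 would polarise the vinyl ether and give C8 partial negative character. It reasoned that this should stabilise the developing bond to the allyl end and should bring the barrier below that of an unsubstituted ether. The methyl group on C2 was thought to cost next to nothing. Against this, the forecaster argued that the boat should pay a penalty over the chair through eclipsing along the new bond. The guessed barrier would then be the chair value of an activated ether with that penalty on top.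

And the geometry? The forecaster expected the acceptor to pull C8 and C2 closer than they would be in the parent case, while it thought that the carbon-oxygen bond would be only somewhat stretched. Both changes were expected to be about midway, so the forecaster pictured a tight and central transition state.

Now the calculation, one question at a time. How long is the new carbon-carbon contact at the saddle point? The optimised structure has a C8-C2 distance of 2.48 Å at the transition state, on its way to a C8-C2 distance of 1.58 Å at the product end of the path. The blind forecast of 2.15 Å for C8-C2 at the transition state came out 0.33 Å too short. How long has the ether bond become? It starts with an O3-C7 distance of 1.44 Å at the reactant end of the path, and the saddle point shows an O3-C7 distance of 2.10 Å at the transition state. On that bond, the forecast of 1.98 Å for O3-C7 came out 0.12 Å too short, which counts as a hit.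

Distances alone do not say how much bonding is left, and a measure must be named: the bond orders are of Wiberg's kind, in the IAO basis and the charges are IAO charges, at B3LYP-D3(BJ)/def2-SVP. By that measure the saddle point has C8-C2 with a bond order of 0.23 at the transition state and O3-C7 with a bond order of 0.29. How far along is each? C8-C2 has covered 25% of the way to its product bond order, and O3-C7 has covered 68% of the way to its product bond order. Against the guess that both changes would be about midway, C8-C2 falls short of that point and O3-C7 is past it. The two forming and breaking bonds have made 47% of their change in bond order on average. Where does that put the saddle point on the path? The blind forecast that the transition state would be central holds: the saddle point is central.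

What remains is the height, and a height needs a convention: what follows is electronic energy at ωB97M-V/def2-TZVP on geometries from B3LYP-D3(BJ)/def2-SVP in the gas phase wherever nothing else is named, with each barrier counted from the minimum at the reactant end of the path. Where does the path end in energy? The calculation finds a reaction energy of -5.3 kcal/mol in electronic energy between the minima at the two ends of the path at ωB97M-V/def2-TZVP//B3LYP-D3(BJ)/def2-SVP in the gas phase. How much does the choice of functional matter to the climb? One functional yields a barrier in electronic energy above the minimum at the reactant end of the path at B3LYP-D3(BJ)/def2-TZVP//B3LYP-D3(BJ)/def2-SVP in the gas phase that comes to 27.5 kcal/mol. The climb that was asked about comes out as a barrier in electronic energy above the minimum at the reactant end of the path at ωB97M-V/def2-TZVP//B3LYP-D3(BJ)/def2-SVP in the gas phase that comes to 35.0 kcal/mol. As to this height, the blind forecast of 31.0 kcal/mol for the barrier in electronic energy above the minimum at the reactant end of the path at ωB97M-V/def2-TZVP//B3LYP-D3(BJ)/def2-SVP in the gas phase came out 4.0 kcal/mol too low.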